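Let us begin with what the forecaster had in front of it: the structures, the bonds that change, the level, the medium and the question, and no number from the calculation. We can stand in the same place by writing the step on the board: `CC[CH2:11]/[CH:2]=[CH:7]\[CH:5]=[CH:10]/[C:4](C(=O)OC)=[CH2:9]>>CC/[CH:11]=[CH:2]/[CH:7]=[CH:5]\[CH:10]=[C:4](\C(=O)OC)[CH3:9]`. Let us read it slowly. H11 sits on C11, and C11 also carries an ethyl group. At the far end of the chain stands C9, a terminal methylene carbon joined to C4, and C4 carries the ester group. The carbon path between the two ends runs C11, C2, C7, C5, C10, C4, C9. As drawn, H11-C11 breaks and H11-C9 forms. Along the chain, C2-C7, C5-C10 and C4-C9 drop to single bonds, while C11-C2, C7-C5 and C10-C4 rise to double bonds.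

The step drawn here, read from left to right, is a [1,7]-sigmatropic hydrogen shift.

Now we follow the forecaster's thinking, with the calculation still covered. The forecaster pictured a concerted, pericyclic shift. It reasoned that the hydrogen should sit roughly midway between C11 and C9 at the transition state. The forecaster concluded that the transition state would be central. It expected both distances to lie in the range of a hydrogen shared between two carbons. The breaking bond H11-C11 was expected to be somewhat shorter than the forming bond H11-C9. For the barrier, the forecaster argued that the ethyl group on C11 would make the breaking bond easy to stretch. It reasoned that the ester group on C4 would welcome the arriving hydrogen at C9. The forecaster judged that these groups and the long, flexible chain would ease the barrier.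

Let us uncover the calculation. What follows is electronic energy at ωB97M-V/def2-TZVP on geometries from B3LYP-D3(BJ)/def2-SVP in the gas phase wherever nothing else is named, with each barrier counted from the reactant at its lowest located minimum. The balance of the whole step comes to a reaction energy of -8.4 kcal/mol in electronic energy between the separate, relaxed molecules of the two sides at ωB97M-V/def2-TZVP//B3LYP-D3(BJ)/def2-SVP in the gas phase. For the height of the saddle point, the calculation has a barrier of 21.6 kcal/mol in electronic energy above the reactant at its lowest located minimum at ωB97M-V/def2-TZVP//B3LYP-D3(BJ)/def2-SVP in the gas phase. The blind forecast of 22.0 kcal/mol for the barrier in electronic energy above the reactant at its lowest located minimum at ωB97M-V/def2-TZVP//B3LYP-D3(BJ)/def2-SVP in the gas phase lies 0.4 kcal/mol over the calculated value and counts as a hit.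

What sort of saddle point do we have? The optimised structure has a single imaginary frequency of 1339i cm-1, and the path has a single stage. The motion in that mode divides between the two carbons: H11-C9 makes up 51% of the stretching of the two forming and breaking bonds in the imaginary mode, and H11-C11 makes up 49% of the stretching of the two forming and breaking bonds in the imaginary mode.

Next we put the distances on the board, beginning on the departing side, where the path opens with an H11-C11 distance of 1.11 Å at the reactant end of the path. At the saddle point we read an H11-C11 distance of 1.34 Å at the transition state. The forecast of 1.38 Å for H11-C11 is 0.04 Å longer than the calculated value and counts as a hit. We cross to the receiving side, where the path closes with an H11-C9 distance of 1.10 Å at the product end of the path. The saddle point itself has an H11-C9 distance of 1.38 Å at the transition state. The forecast of 1.48 Å for H11-C9 is 0.10 Å longer than the calculated value and counts as a hit. Side by side, H11-C11 at the transition state, 1.34 Å, is shorter than H11-C9, 1.38 Å.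

Now a convention for the next numbers: by bond order is meant the Wiberg bond order in the IAO basis, by charge the IAO charge, at B3LYP-D3(BJ)/def2-SVP. Around the hydrogen, the transition state has a bond order of 0.47 for H11-C11 at the transition state and a bond order of 0.44 for H11-C9. Along the chain, we write down a bond order of 1.30 for C11-C2, a bond order of 1.37 for C7-C5 and a bond order of 1.35 for C10-C4. The other three chain bonds stand at a bond order of 1.50 for C2-C7, a bond order of 1.47 for C5-C10 and a bond order of 1.34 for C4-C9.

Let us also note the charges on the three atoms at the centre of the shift. The migrating atom begins with a charge of 0.12 e on H11 at the reactant end of the path, and the saddle point has a charge of 0.15 e on H11 at the transition state. The departing carbon begins with a charge of -0.23 e on C11 at the reactant end of the path, and the saddle point has a charge of -0.16 e on C11 at the transition state. The receiving carbon begins with a charge of -0.25 e on C9 at the reactant end of the path, and the saddle point has a charge of -0.31 e on C9 at the transition state.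

That leaves the position of the saddle point along the path. H11-C11 stands at 49% of its change in bond order, and H11-C9 stands at 46% of its change in bond order. On average the two forming and breaking bonds stand at 47% of their change in bond order. As to the look of the transition state, the blind forecast that the transition state would be central holds: this is a central transition state.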